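On seeing the structures the forecaster thought of a tempered nucleophile. The two partners and their product are drawn here: `Clc1[c:2](c(-c2c(c(Br)c([nH]2)Br)Br)cc(c1)Cl)[O-:9].[CH2:5]([Br:1])C=C>>c1(-c2[nH]c(Br)c(c2Br)Br)[c:2]([O:9][CH2:5]C=C)c(Cl)cc(Cl)c1.[Br-:1]`.

The drawing shows an SN2 attack on an alkyl halide by an aryloxide.

What do the structures show? The substrate bears its negative charge on O9, and O9 is bonded to C2 of a benzene ring with two chlorine atoms. The neighbouring ring carbon carries a pyrrole ring with three bromine atoms. In the allyl bromide, Br1 is bonded to C5, the methylene carbon next to the double bond. O9-C5 forms and C5-Br1 breaks, and bromide leaves.

How strong is this oxygen as an attacker? The forecaster reasoned that its charge was spread into the ring and drawn off further by the two chlorine atoms. It argued that the pyrrole ring hydrogen could lie near the oxygen and that this contact would be partly given up at the transition state. The forecaster concluded that the oxide should be a much weaker attacker than a plain phenoxide.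

What might ease the step? The forecaster judged the allylic carbon to be open to attack. It expected the vinyl group to help at the transition state and thought bromide a good leaving group. It concluded that these factors should lower the barrier and that an oxygen anion attacking a primary bromide should still face a real one.

How should the transition state look? The forecaster expected a modest driving force. It reasoned that the transition state should then be roughly central. The forecaster guessed one length for each of O9-C5 and C5-Br1 on that picture.

Energies and structures were produced by OrbMol v2, a neural network potential.

Gas-phase free energy (low modes after Grimme, 298 K, 1 atm) is meant, counted from the complex of both partners, unless said otherwise.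

How large is the barrier? The computation yields a 22.2 kcal/mol barrier; the blind forecast of 15.0 kcal/mol for the barrier came out 7.2 kcal/mol too low. The path started from a single starting conformer.

What do the bonds look like at the saddle point? Here GFN2-xTB gave the Wiberg bond orders and the charges. The computed structure has a bond order of 0.40 for O9-C5 at the saddle and a bond order of 0.35 for C5-Br1. The bond from the ring carbon to the oxygen appears with a bond order of 1.24 for O9-C2.

And the lengths of the new bond? The computed product has an O9-C5 separation of 1.46 Å at the path's end. Next comes O9-C5 at 1.91 Å in the transition structure; the guess of 2.02 Å for O9-C5 proved 0.11 Å too long.

The bond to bromine remains. Its computed length appears as C5-Br1 at 1.97 Å at the reactant end of the path. Next comes C5-Br1 at 2.68 Å in the transition state; the forecast of 2.38 Å for C5-Br1 ended up 0.30 Å too short. The potential aims to copy ωB97M-V/def2-TZVPD.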